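In `[CH:6]#[N+:9][CH2-:7].CN(c1ccccc1)[C:3]#[N:1]>>CN(c1ccccc1)[C:3]1=[N:1][CH2:7][N:9]=[CH:6]1` the bonds to be made are C6-C3 and C7-N1, and C3-N1 is drawn triple on the left and double on the right. As drawn, from left to right, this step is a 1,3-dipolar cycloaddition of a nitrile ylide to a cyano group. The ylide is `[CH:6]#[N+:9][CH2-:7]`, a chain of three heavy atoms: C6 is a methine carbon with one hydrogen, triply bonded to N9; N9 carries the formal positive charge and a single bond to C7; C7 is a methylene carbon with the formal negative charge. The partner `CN([C:3]#[N:1])c1ccccc1` is a cyano group on an amine nitrogen that also bears a methyl group and a phenyl ring, and that nitrogen is the substituent on the cyano carbon C3. N1 is the terminal nitrogen of the cyano group and bears no substituent. The product `CN([C:3]1=[N:1][CH2:7][N:9]=[CH:6]1)c1ccccc1` has a new five-membered ring of C3, N1, C7, N9 and C6 and carries no formal charges: C3 now bears the amine nitrogen and C6, the methylene carbon C7 stands between N1 and N9, and C6 keeps its hydrogen with a double bond to N9.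

Barriers from the separated molecules, in electronic energy, in the gas phase, on geometries optimised at B3LYP-D3(BJ)/def2-SVP. 7.0 kcal/mol at B3LYP-D3(BJ)/def2-SVP, 9.6 kcal/mol at ωB97M-V/def2-TZVP: this step's barrier moves by +2.6 kcal/mol between the two. Computed alike, 34 steps of its class show a median move of +2.5 kcal/mol; eight of ten of those steps lie between +1.9 kcal/mol and +3.0 kcal/mol: this step lies inside that span. On a next step computed alike the B3LYP-D3(BJ)/def2-SVP barrier and the class's median together estimate the barrier that ωB97M-V/def2-TZVP would give, allowance 0.6 kcal/mol: eight of ten or more of the counted steps lay inside. With nothing added this step's barriers at B3LYP-D3(BJ)/def2-SVP and at ωB97M-V/def2-TZVP lie 2.6 kcal/mol apart; the sum comes to 9.5 kcal/mol with the median, 0.1 kcal/mol away: within the allowance. This step is itself among the 34 steps counted.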